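Which bonds have to be made and which broken in `Br[C:8]([CH:7]=[CH2:4])=[CH2:2].CC(C)[CH:6]=[O:1]>>CC(C)[C@H:6]1[CH2:2][C:8](Br)=[CH:7][CH2:4][O:1]1`? As drawn, from left to right, this step is a hetero-Diels-Alder reaction of a diene with a heterodienophile. Two bonds form: C2-C6 and C4-O1. No bond breaks outright. The remaining changes are changes of order in four bonds already present.

What are the two molecules? The diene is a chain of four carbons, C2, C8, C7 and C4, with double bonds at C2-C8 and C7-C4, joined through the single bond C8-C7. Bromine sits on C8, an inner carbon of the chain. C7, the other inner carbon, carries one hydrogen, and C2 and C4 are methylene ends. The heterodienophile is isobutyraldehyde: C6 bears one hydrogen and an isopropyl group and is double-bonded to O1. Neither molecule holds a ring.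

Which end meets which? The methylene end C2, attached to the bromine-bearing C8, joins the carbonyl carbon C6. The methylene end C4, attached to C7, joins the carbonyl oxygen O1.

What becomes of the double bonds? C2-C8 drops to a single bond. C7-C4 drops to a single bond. C6-O1 drops to a single bond. C8-C7 rises to a double bond.

What happens to the bromine? It stays on C8 as drawn, and the carbon-bromine bond is among none of the bonds that change. The isopropyl group also stays in place on C6.

What is new in the product? It is a six-membered ring of five carbons and one oxygen, with bromine on its one carbon-carbon double bond. C6 now bears O1, C2, the isopropyl group and a hydrogen, and it is drawn as a stereocentre of one configuration.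

Gas phase, electronic energies, barriers from the separated molecules; the geometries come from B3LYP-D3(BJ)/def2-SVP. At B3LYP-D3(BJ)/def2-SVP this step's barrier is 19.5 kcal/mol, at ωB97M-V/def2-TZVP 24.9 kcal/mol: a move by +5.4 kcal/mol. Eight of ten of the 638 steps of its class computed alike show a move between +1.3 kcal/mol and +9.4 kcal/mol, with a median of +5.2 kcal/mol: this step lies inside that span. In eight of ten or more of these steps the class's median, added to the barrier at B3LYP-D3(BJ)/def2-SVP, gave the barrier at ωB97M-V/def2-TZVP to within 4.2 kcal/mol: on a next step of the class computed alike allow for that much. On this step itself 19.5 kcal/mol with the median added gives 24.7 kcal/mol, 0.2 kcal/mol from the 24.9 kcal/mol at ωB97M-V/def2-TZVP: within that allowance.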